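In `COC(=O)[C@@H]1C[C@@H:8]2[CH:6]=[C:9](C(=O)OC)[C@H:4]1[O:1][C:5]2=O>>COC(=O)[C@@H]1C[CH:8]=[CH:6][C:9](C(=O)OC)=[CH:4]1.O=[C:5]=[O:1]` two bonds have to break, C8-C5 and C4-O1, and no bond forms between atoms that were apart. The reactant is built on a six-membered carbon ring that runs through C8, C6, C9 and C4 and closes through two unlabelled carbons: a methylene next to C8 and a methine next to C4. C4 and C8 are joined a second way, by a cyclic ester link: C4 carries O1, O1 is bonded to the carbonyl carbon C5, and C5 is bonded to C8. C6 and C9 share the one carbon-carbon double bond of the ring. Two methyl ester groups stand on the ring, one on C9 and one on the unlabelled methine, and these two carbons are the ring neighbours of C4. C4, C6 and C8 each carry one hydrogen. C5 leaves with both its oxygens as a molecule of carbon dioxide, in which O1-C5 rises to a double bond. The six-membered ring that remains is a diene: C8-C6 and C9-C4 each rise to a double bond, C6-C9 drops to a single bond, and C4 and C8 now bear a hydrogen and two ring neighbours each. The numbers of 57 reactions of our own computing, each, as drawn, a retro-Diels-Alder loss of carbon dioxide from the bicyclic adduct of a 2-pyrone and an alkene, stand together on a card (a summary in numbers, counted over reactions of one class) of this reaction's class; they all start from the adduct of 2-pyrone, methyl 2-pyrone-3-carboxylate or methyl 2-pyrone-5-carboxylate, and a monosubstituted alkene. Measured from the minimum at the reactant end of the path, every barrier here is an electronic energy at ωB97M-V/def2-TZVP//B3LYP-D3(BJ)/def2-SVP in the gas phase. The card's barriers have a median of 38.5 kcal/mol; eight of ten lie between 35.9 kcal/mol and 39.8 kcal/mol. Estimating each member by the median of all the others gives a mean absolute error of 1.1 kcal/mol, and 81% of the members come out within two kcal/mol. This reaction's own estimate, made without it, is 38.4 kcal/mol. The calculation on this reaction itself puts the barrier at 40.3 kcal/mol. This reaction's barrier falls over the upper end of the span of eight of ten of the card's barriers. The estimate stands 1.9 kcal/mol too low, which is larger than the 1.1 kcal/mol that the card errs by on the mean. At the saddle point, C8-C5 spans 1.79 Å to 1.84 Å over the card's middle eight tenths, is estimated at 1.83 Å and calculated at 1.83 Å; C4-O1 spans 2.12 Å to 2.19 Å over the card's middle eight tenths, is estimated at 2.14 Å and calculated at 2.13 Å.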